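`C[C@H:8]1[N:2]=[CH:4]O[O:9]1`

Begin with the ring of four reacting atoms at the saddle point, C8, N2, C4 and O9, in this step: `C[C@H:8]1[N:2]=[CH:4]O[O:9]1>>C/[CH:8]=[N:2]/[CH:4]1O[O:9]1`. The steps of one class all share one pattern of changing bonds between the same elements; in this step a carbon-oxygen bond forms, a carbon-oxygen bond breaks, a carbon-nitrogen single bond becomes a double bond and a carbon-nitrogen double bond becomes a single bond; the members are steps that start from one molecule, taken from a public data set and computed anew. The class takes in which changing bonds share an atom and leaves out all else in a structure; in size the members go up to 9 non-hydrogen atoms.

What do you have on the left? A single molecule, with a five-membered ring that runs from C8 to N2, on to C4, through an unlabelled oxygen to O9 and back to C8. C8 is a stereocentre: you find a methyl group and one hydrogen on it, besides its bonds to N2 and O9. N2 bears no hydrogen and is bonded to both carbons. C4 carries one hydrogen, a double bond to N2 and a single bond to the unlabelled oxygen. O9 has two neighbours, C8 and that same oxygen. Which bonds change? At O9, C8-O9 breaks and C4-O9 forms. At the nitrogen, C4-N2 drops to a single bond and C8-N2 rises to a double bond. What is new on the right? You now have a three-membered ring of C4 and the two oxygens. C4 bears both oxygens, one hydrogen and a single bond to N2, and C8 bears the methyl group, one hydrogen and a double bond to N2.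

The two barriers told here count from the minimum at the reactant end of the path; in this class one molecule passes through the saddle point; all at B3LYP-D3(BJ)/def2-SVP in the gas phase, the geometries and harmonic frequencies too. At absolute zero the vibrations still hold energy, the zero-point energy; its change up to the saddle point corrects the electronic barrier. A correction of -2.8 kcal/mol leads from this step's barrier of 68.6 kcal/mol in electronic energy to 65.8 kcal/mol with zero-point energy. The class is counted over 66 steps: their median correction is -2.2 kcal/mol, and four in five of them fall between -2.8 kcal/mol and -1.3 kcal/mol; the step told here lies at the lower end of that range. An estimate for a further step of the class: its electronic barrier with 2.2 kcal/mol taken off, give or take 0.9 kcal/mol; at least four counted steps in five bear that out. The rule's answer for this step is 66.4 kcal/mol, the calculated barrier 65.8 kcal/mol; they part by 0.6 kcal/mol: inside the margin.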